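Note to self, starting from the drawing. The isopropyl member is `CC(C)[C:7]([C:4]1=[C:3]([CH3:2])CCC1)=[O:8]>>CC(C)/[C:7](=[C:4]1\CCC[C:3]1=[CH2:2])[OH:8]` and the pentafluorophenyl member is `Fc1c(F)c(F)c([C:7]([C:4]2=[C:3]([CH3:2])CCC2)=[O:8])c(F)c1F>>Fc1c(F)c(F)c(/[C:7](=[C:4]2\CCC[C:3]2=[CH2:2])[OH:8])c(F)c1F`. Both share one frame: a five-membered ring with the double bond C3-C4, the methyl carbon C2 on C3 and the carbonyl carbon C7 on C4. Only the group on C7 differs. Reading the drawn structures, H2 leaves C2 and ends on O8, so H2-C2 breaks and H2-O8 forms. In the same step, C2-C3 rises to a double bond, C3-C4 drops to a single bond, C4-C7 rises to a double bond and C7-O8 drops to a single bond. The varied group therefore sits directly on an atom that holds two of these changing bonds, and that atom is bonded to O8, which takes H2.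

From the structures alone, the forecaster reasoned that the isopropyl group would offer no conjugation to the new enol double bond and would do little to help the transition state. The forecaster reasoned that the pentafluorophenyl ring would conjugate with that bond as it forms and, mistakenly, that it would accept the partial negative charge on the carbon end, a charge that resonance can spread over C2, C4 and O8 but not into a group on C7. It thought that the ring would stabilize the product, and that the transition state should come down with it. The forecaster expected a less basic O8 to work against this, but it judged that twisting by the ortho fluorines would damp that effect. It concluded that the pentafluorophenyl member would have the lower barrier, and it guessed a figure for the gap.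

Energies now: what follows is electronic energy at ωB97M-V/def2-TZVP on geometries from B3LYP-D3(BJ)/def2-SVP in the gas phase, with each barrier counted from the reactant at its lowest located minimum, wherever nothing else is named. The blind forecast that the pentafluorophenyl member would have the lower barrier holds: the barrier in electronic energy above the reactant at its lowest located minimum at ωB97M-V/def2-TZVP//B3LYP-D3(BJ)/def2-SVP in the gas phase for the pentafluorophenyl member, 31.1 kcal/mol, is lower than that for the isopropyl member, 32.3 kcal/mol. On the size of the gap, the blind forecast of 2.0 kcal/mol for the gap by which the pentafluorophenyl member would lie below the other, both barriers taken in electronic energy above the reactant at its lowest located minimum at ωB97M-V/def2-TZVP//B3LYP-D3(BJ)/def2-SVP in the gas phase, came out 0.8 kcal/mol too large, which counts as a hit. In the calculation, the barrier in electronic energy above the reactant at its lowest located minimum at ωB97M-V/def2-TZVP//B3LYP-D3(BJ)/def2-SVP in the gas phase of the pentafluorophenyl member lies 1.2 kcal/mol below that of the isopropyl member.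

Now the two transition states. The bond orders are of Wiberg's kind, in the IAO basis, at B3LYP-D3(BJ)/def2-SVP. The group on C7 stands one bond from O8. The bond to ask about is H2-O8, and then H2-C2. At the transition state of the isopropyl member, H2-C2 and H2-O8 are about equally far along. At the transition state of the pentafluorophenyl member, H2-C2 and H2-O8 are about equally far along. Along the path, the transition state is central in both members. Setting the two members side by side, the two members are about the same in the H2-O8 distance, the H2-C2 distance, the mean share of their change in bond order that the two forming and breaking bonds have made and the synchronicity, all at the transition state.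

The step ends at the enol, `C=C1CCC/C1=C(/O)C(C)C` on the isopropyl side and `C=C1CCC/C1=C(/O)c1c(F)c(F)c(F)c(F)c1F` on the pentafluorophenyl side. For these end points, the reaction energy in electronic energy between the reactant and the product, each at its lowest located minimum at ωB97M-V/def2-TZVP//B3LYP-D3(BJ)/def2-SVP in the gas phase for the isopropyl member, 13.2 kcal/mol, is higher than that for the pentafluorophenyl member, 11.4 kcal/mol.

Another pair of barriers to keep: the barrier in electronic energy above the reactant at its lowest located minimum at B3LYP-D3(BJ)/def2-SVP in the gas phase for the isopropyl member, 29.2 kcal/mol, is higher than that for the pentafluorophenyl member, 28.1 kcal/mol.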